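Bonds to make and break in `c1ccc([C:4](=[O:6])/[CH:2]=[CH:1]\[O:8][SiH3:7])cc1>>c1ccc(/[C:4]([O:6][SiH3:7])=[CH:2]/[CH:1]=[O:8])cc1`: O6-Si7 forms and O8-Si7 breaks. Walk along the chain as drawn. In the reactant, the silyl group sits on O8, O8 is bonded to C1, C1 carries a double bond to C2, C2 is bonded to C4, and C4 carries the phenyl ring and a double bond to O6. In the product, the silyl group sits on O6, and C1 and O8 make up an aldehyde end. Four more bonds have to be rewritten in the drawing. C4-C2 rises to a double bond. C1-O8 rises to a double bond. O6-C4 drops to a single bond. C2-C1 drops to a single bond. The phenyl ring stays on C4 on both sides.

The step drawn here, read from left to right, is a 1,5-shift of a silyl group between the two oxygens of a silyl enol ether of a 1,3-dicarbonyl compound.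

Note to self on where the structures come from: the saddle point and the minima on both sides were optimised at B3LYP-D3(BJ)/def2-SVP. The other two levels here are single points on those geometries. Open questions: how high is this saddle point above the reactant at the level that located it, what do the other two levels give for it, and how far does each of those numbers sit from the one at the geometry's own level? For each level I want two entries, the barrier and the reaction energy.

Read every energy as electronic energy at B3LYP-D3(BJ)/def2-SVP in the gas phase unless the sentence names something else, and every barrier as measured from the reactant at its lowest located minimum. Getting from the reactant to the saddle point takes a barrier of 5.3 kcal/mol in electronic energy above the reactant at its lowest located minimum at B3LYP-D3(BJ)/def2-SVP in the gas phase. For the two ends of the step, the calculation has a reaction energy of 0.8 kcal/mol in electronic energy between the reactant and the product, each at its lowest located minimum at B3LYP-D3(BJ)/def2-SVP in the gas phase.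

Now the other levels, one at a time. Keeping the basis set of the optimisation and changing the functional brings me to PBE0-D3(BJ)/def2-SVP. The saddle point now stands at a barrier of 4.1 kcal/mol in electronic energy above the reactant at its lowest located minimum at PBE0-D3(BJ)/def2-SVP//B3LYP-D3(BJ)/def2-SVP in the gas phase. The two ends of the step come with a reaction energy of 0.9 kcal/mol in electronic energy between the reactant and the product, each at its lowest located minimum at PBE0-D3(BJ)/def2-SVP//B3LYP-D3(BJ)/def2-SVP in the gas phase. In electronic energy in the gas phase, the change from B3LYP-D3(BJ)/def2-SVP to PBE0-D3(BJ)/def2-SVP//B3LYP-D3(BJ)/def2-SVP lowers the barrier, counted from the reactant at its lowest located minimum, by 1.2 kcal/mol.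

The last entry changes functional and basis set at once. This single point assigns the step a barrier of 6.2 kcal/mol in electronic energy above the reactant at its lowest located minimum at M06-2X/def2-TZVP//B3LYP-D3(BJ)/def2-SVP in the gas phase. For the two ends, write down a reaction energy of 1.1 kcal/mol in electronic energy between the reactant and the product, each at its lowest located minimum at M06-2X/def2-TZVP//B3LYP-D3(BJ)/def2-SVP in the gas phase. In electronic energy in the gas phase, the change from B3LYP-D3(BJ)/def2-SVP to M06-2X/def2-TZVP//B3LYP-D3(BJ)/def2-SVP moves the barrier, counted from the reactant at its lowest located minimum, by 0.9 kcal/mol, which counts as about the same.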